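A: In `C/[C:5](=[N:2]\C1CC1)[N-:8][N+:4]#[C:1]c1ccccc1F>>C[c:5]1[n:2](C2CC2)[c:1](-c2ccccc2F)[n:4][n:8]1` one bond has to be made, C1-N2, and none is broken. The step drawn here, read from left to right, is a ring closure of an N-imidoyl nitrile imine to a 4H-1,2,4-triazole.

B: What sits on the reacting atoms?

A: The cyclopropyl group sits on N2 and the fluorophenyl group on C1, while C5 carries a methyl group. N4 bears the formal plus charge and N8 the formal minus charge. The product has a five-membered ring.

B: How far apart are C1 and N2 when the path crosses the saddle point?

A: The optimised structure has C1-N2 at 2.42 Å at the transition state, against C1-N2 at 1.38 Å at the product end of the path. The saddle point is early.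

B: How far has the new bond come, and what about the bonds around it?

A: The bond orders are of Wiberg's kind, in the IAO basis and the charges are IAO charges, at B3LYP-D3(BJ)/def2-SVP. The saddle point carries a bond order of 0.21 for C1-N2 at the transition state, and C1-N2 stands at 14% of its change in bond order. Around the closing chain stand a bond order of 2.17 for C1-N4, a bond order of 1.68 for C5-N2 and a bond order of 1.16 for N8-C5. Along the path the bonds change in one stage.

B: Do the charges on the two atoms move as they approach each other?

A: The nitrogen end of the new bond has N2 with a charge of -0.36 e at the reactant end of the path and N2 with a charge of -0.33 e at the transition state. On the carbon end stand C1 with a charge of 0.08 e at the reactant end of the path and C1 with a charge of 0.13 e at the transition state.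

B: How high is the climb to that saddle point?

A: Unless something else is named, an energy here is an electronic energy at ωB97M-V/def2-TZVP on geometries from B3LYP-D3(BJ)/def2-SVP in the gas phase and a barrier is counted from the reactant at its lowest located minimum. Crossing the saddle point takes a 4.4 kcal/mol barrier above the reactant at its lowest located minimum, in electronic energy at ωB97M-V/def2-TZVP//B3LYP-D3(BJ)/def2-SVP in the gas phase.

B: Does a continuum solvent change that?

A: At B3LYP-D3(BJ)/def2-SVP, in electronic energy, the SMD (solvation model based on density) continuum model of acetonitrile in place of the gas phase moves the barrier, counted from the reactant at its lowest located minimum, by 0.1 kcal/mol: the two values count as about the same.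

B: And where does the step end?

A: Past the saddle point comes a reaction energy that comes to -64.0 kcal/mol between the reactant and the product, each at its lowest located minimum, in electronic energy at ωB97M-V/def2-TZVP//B3LYP-D3(BJ)/def2-SVP in the gas phase.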